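Start with what is on the page: `COC[N:7]=[N+:9]=[N-:4].C[C:2](C)=[CH:6]CC#N>>COC[N:7]1[N:9]=[N:4][C@H:6](CC#N)[C:2]1(C)C`. On the azide, N7 carries a methoxymethyl group, N9 sits in the middle and N4 is the bare terminal nitrogen. On the alkene, C2 carries two methyl groups, while C6 carries one hydrogen and a methylene that bears the cyano group. Two bonds form, N7-C2 and N4-C6, and C2-C6 and N7-N9 each drop to a single bond. The product is a five-membered ring.

The step drawn here, read from left to right, is a 1,3-dipolar cycloaddition of an azide to an alkene.

The forecaster reasoned that the cyano group stood one carbon away from C6 and would give only a slight pull. The forecaster expected the two methyl groups on C2 to raise the barrier relative to a terminal alkene. The methoxymethyl group should add only a small cost. The forecaster pictured a concerted but demanding transition state. The forecaster reasoned that trading the carbon-carbon double bond and part of the azide's bonding for two new single bonds should release energy. It expected the new ring and its weak nitrogen-nitrogen framework to take back part of that gain, and it thought the lost alkene substitution would do the same.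

So how high is the step? For the figures that follow, unless something else is named, an energy here is an electronic energy at ωB97M-V/def2-TZVP on geometries from B3LYP-D3(BJ)/def2-SVP in the gas phase and a barrier is counted from the separated molecules. The calculation gives a 19.2 kcal/mol barrier at ωB97M-V/def2-TZVP//B3LYP-D3(BJ)/def2-SVP in the gas phase, in electronic energy, above the separated molecules. On the height of the step, the blind forecast of 24.0 kcal/mol for the barrier in electronic energy above the separated molecules at ωB97M-V/def2-TZVP//B3LYP-D3(BJ)/def2-SVP in the gas phase came out 4.8 kcal/mol too high.

That is the bare electronic figure, and other kinds of energy sit on the same saddle point. With zero-point energy included, the step shows a 20.2 kcal/mol barrier at ωB97M-V/def2-TZVP//B3LYP-D3(BJ)/def2-SVP in the gas phase, in electronic energy with zero-point energy, above the separated molecules. Enthalpy brings a 19.6 kcal/mol barrier at ωB97M-V/def2-TZVP//B3LYP-D3(BJ)/def2-SVP in the gas phase, in enthalpy, above the separated molecules.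

The free energy of activation is the gap in free energy between the saddle point and the separated molecules, the quantity a rate is tied to. Here the step costs a 33.9 kcal/mol barrier at ωB97M-V/def2-TZVP//B3LYP-D3(BJ)/def2-SVP in the gas phase, in free energy (harmonic, 1 atm), above the separated molecules. Treating the low modes differently brings a 34.3 kcal/mol barrier at ωB97M-V/def2-TZVP//B3LYP-D3(BJ)/def2-SVP in the gas phase, in free energy (low modes after Grimme, 1 atm), above the separated molecules. Changing the standard state leaves a 32.0 kcal/mol barrier at ωB97M-V/def2-TZVP//B3LYP-D3(BJ)/def2-SVP in the gas phase, in free energy (harmonic, 1 M), above the separated molecules. Its low-mode counterpart is a 32.4 kcal/mol barrier at ωB97M-V/def2-TZVP//B3LYP-D3(BJ)/def2-SVP in the gas phase, in free energy (low modes after Grimme, 1 M), above the separated molecules.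

Now keep the geometries and change the method. Level after level on the same structures (the saddle point and the minima on both sides, from B3LYP-D3(BJ)/def2-SVP), the barrier in electronic energy above the separated molecules in the gas phase reads 12.0 kcal/mol at B3LYP-D3(BJ)/def2-SVP, 21.1 kcal/mol at B3LYP/6-31G(d), 17.1 kcal/mol at B3LYP-D3(BJ)/def2-TZVP, 16.3 kcal/mol at ωB97X-D/def2-SVP and 19.2 kcal/mol at ωB97M-V/def2-TZVP. Set against the geometry's own level, going from B3LYP-D3(BJ)/def2-SVP to B3LYP/6-31G(d)//B3LYP-D3(BJ)/def2-SVP, in electronic energy in the gas phase, raises the barrier, counted from the separated molecules, by 9.1 kcal/mol. In the same comparison, going from B3LYP-D3(BJ)/def2-SVP to B3LYP-D3(BJ)/def2-TZVP//B3LYP-D3(BJ)/def2-SVP, in electronic energy in the gas phase, raises the barrier, counted from the separated molecules, by 5.1 kcal/mol. The third comparison is this one: going from B3LYP-D3(BJ)/def2-SVP to ωB97X-D/def2-SVP//B3LYP-D3(BJ)/def2-SVP, in electronic energy in the gas phase, raises the barrier, counted from the separated molecules, by 4.3 kcal/mol.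

Solvent comes next. Going from the gas phase to a conductor-like polarizable continuum model of acetonitrile at B3LYP-D3(BJ)/def2-SVP, in electronic energy, raises the barrier, counted from the separated molecules, by 1.8 kcal/mol. Going from the gas phase to the SMD (solvation model based on density) continuum model of acetonitrile at B3LYP-D3(BJ)/def2-SVP, in electronic energy, moves the barrier, counted from the separated molecules, by 0.7 kcal/mol: the two values count as about the same. For the other medium on hand, going from the gas phase to the SMD (solvation model based on density) continuum model of toluene at B3LYP-D3(BJ)/def2-SVP, in electronic energy, moves the barrier, counted from the separated molecules, by 0.1 kcal/mol: the two values count as about the same.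

Where does the step lead? The path ends on a reaction energy of -29.6 kcal/mol at ωB97M-V/def2-TZVP//B3LYP-D3(BJ)/def2-SVP in the gas phase, in electronic energy, between the minima at the two ends of the path. The geometry's own level shows a reaction energy of -24.6 kcal/mol at B3LYP-D3(BJ)/def2-SVP in the gas phase, in electronic energy, between the minima at the two ends of the path. The two sides stand at a reaction energy of -33.8 kcal/mol at ωB97M-V/def2-TZVP//B3LYP-D3(BJ)/def2-SVP in the gas phase, in electronic energy, between the separate, relaxed molecules of the two sides. The blind forecast of -20.0 kcal/mol for the reaction energy in electronic energy between the separate, relaxed molecules of the two sides at ωB97M-V/def2-TZVP//B3LYP-D3(BJ)/def2-SVP in the gas phase came out 13.8 kcal/mol too high.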